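Exam question: when the two molecules of this step become one, which bonds between the labelled atoms are new, and which are gone?

Answer: in `[CH:8]#[N+:9][S-:4].CN(C)[C:5]#[N:6]>>CN(C)[c:5]1[s:4][n:9][cH:8][n:6]1`, as drawn, a hydrogen sits on C8 and a dimethylamino group sits on C5. The step drawn here, read from left to right, is a 1,3-dipolar cycloaddition of a nitrile sulfide to a cyano group. The nitrile sulfide `[CH:8]#[N+:9][S-:4]` is a chain of three atoms, C8, N9 and S4, with a formal positive charge on N9 and a formal negative charge on S4. Its partner `CN(C)[C:5]#[N:6]` holds the cyano group, with C5 triple-bonded to N6. The product `CN(C)[c:5]1[n:6][cH:8][n:9][s:4]1` is one molecule with a five-membered ring and no formal charges. Two bonds are new on the product side. C8-N6 forms between the carbon end of the chain and the cyano nitrogen, and S4-C5 forms between the sulfur end of the chain and the cyano carbon. The triple bonds of the reactants are gone: C8-N9 and N6-C5, each drawn triple on the left, stand as ring bonds on the right.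

Each reaction energy is the difference between the separate, relaxed molecules of the two sides: what the product side has, less what the reactant side has; a single level serves throughout, B3LYP-D3(BJ)/def2-SVP in the gas phase, for geometries and harmonic frequencies too; throughout this class two molecules become one; each species counts as an ideal gas at 1 atm, 298.15 K. For this step the calculation gives a reaction energy of -63.9 kcal/mol in electronic energy and of -47.1 kcal/mol in free energy: its correction is +16.8 kcal/mol. By itself the entropy term is +13.5 kcal/mol: of two molecules' translation and rotation only one molecule's is left in the product; the rest of the correction, +3.3 kcal/mol, is zero-point energy and thermal enthalpy. Over all 22,021 computed steps in which two molecules become one, whatever their class, none larger than 28 non-hydrogen atoms, the corrections centre on a median of +18.1 kcal/mol, with four in five between +16.1 kcal/mol and +19.7 kcal/mol; where no class is known, add 18.1 kcal/mol to the electronic reaction energy and keep a margin of 2.0 kcal/mol. The margin is too narrow for some kinds of joining, though, whose correction is only about 15 kcal/mol. In this class by itself 61 steps are counted: a median correction of +17.4 kcal/mol, with four in five from +16.4 kcal/mol to +18.3 kcal/mol; this step's own correction lies inside that range. The class's rule gives a further step's reaction energy in free energy as its electronic reaction energy plus 17.4 kcal/mol, give or take 1.0 kcal/mol, as far as that range reaches from the median; such a margin covers the correction alone and says nothing of how accurate either reaction energy is. For this step the count of molecules alone leads to -45.8 kcal/mol, the calculation to -47.1 kcal/mol: a gap of 1.3 kcal/mol, inside the count's margin of 2.0 kcal/mol. By the class's median, -63.9 kcal/mol plus 17.4 kcal/mol, the estimate for this step is -46.5 kcal/mol: a gap of 0.6 kcal/mol to the computed -47.1 kcal/mol, inside the class's margin of 1.0 kcal/mol; here the class's rule comes nearer.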